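What can be read off the two drawn reactions before any number is asked for? The amino member is `N[O:3][C:7](=[O:1])/[CH:2]=[CH:5]\N>>N[O:3][CH:5](N)[CH:2]=[C:7]=[O:1]` and the methyl member is `C/[CH:5]=[CH:2]\[C:7](=[O:1])[O:3]N>>C[C@@H:5]([O:3]N)[CH:2]=[C:7]=[O:1]`. In both, O3 carries an amino group and is bonded to the carbonyl carbon C7. C7 is joined to C2, and C2 to C5. The bond C5-O3 forms and the bond C7-O3 breaks, and the four atoms O3, C7, C2 and C5 make up the ring of the transition state. The one group that varies sits directly on C5, an atom that receives a new bond: an amino group in `N/C=C\C(=O)ON`, a methyl group in `C/C=C\C(=O)ON`.

What has to be known? How high is each barrier? How far has each of the two bonds come at the saddle point? Where does the step end?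

An energy needs its convention: what follows is electronic energy at ωB97M-V/def2-TZVP on geometries from B3LYP-D3(BJ)/def2-SVP in the gas phase wherever nothing else is named, with each barrier counted from the minimum at the reactant end of the path. For the climb the calculation gives that from the methyl member to the amino member the barrier in electronic energy above the minimum at the reactant end of the path at ωB97M-V/def2-TZVP//B3LYP-D3(BJ)/def2-SVP in the gas phase goes down by 7.7 kcal/mol, from 58.1 kcal/mol to 50.4 kcal/mol.

Next come the transition states, and a word on the measure: the bond orders are of Wiberg's kind, in the IAO basis, at B3LYP-D3(BJ)/def2-SVP. The varied group stands on C5. The bond to ask about is C5-O3. By the calculation, the share of its change in bond order that C5-O3 has made at the transition state of the methyl member, 49%, is larger than that at the transition state of the amino member, 32%. What of the bond that O3 gives up? There the calculation finds that the share of its change in bond order that C7-O3 has made at the transition state of the amino member, 30%, is smaller than that at the transition state of the methyl member, 44%. Within each member, which of the two bonds has come further? For the amino member the answer is that C5-O3 and C7-O3 are about equally far along at the transition state of the amino member, and the transition state of the amino member is early. For the methyl member, C5-O3 and C7-O3 are about equally far along at the transition state of the methyl member, and the transition state of the methyl member is central. How evenly do the bonds change? According to the calculation, the synchronicity at the transition state of the methyl member, 0.95, and that at the transition state of the amino member, 0.97, are about the same.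

Where does each step end? The calculation gives that the reaction energy in electronic energy between the minima at the two ends of the path at ωB97M-V/def2-TZVP//B3LYP-D3(BJ)/def2-SVP in the gas phase for the methyl member, 21.1 kcal/mol, is lower than that for the amino member, 27.3 kcal/mol.

Which share of change in C5-O3 goes with the lower barrier in this pair?

In this pair the lower barrier in electronic energy above the minimum at the reactant end of the path at ωB97M-V/def2-TZVP//B3LYP-D3(BJ)/def2-SVP in the gas phase goes with the smaller share of its change in bond order that C5-O3 has made at the transition state.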